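For the step `CCC[C:5](C1CC1)=[O+:8][BH3-:7]>>CCC[C@@H:5](C1CC1)[O:8][BH2:7]`, how high is the barrier, how long are the two bonds to the migrating hydrogen H7 at the transition state, and does that transition state come early or late?

The forecaster thought at once of a transfer inside one molecule, with nothing leaving it. The step drawn here, read from left to right, is a hydride shift from boron to carbon in the Lewis adduct of a borane and a carbonyl compound.

In the drawn reactant, B7 carries three hydrogens, H7 among them, and a formal negative charge, and it is bonded to O8. O8 carries a formal positive charge and is doubly bonded to C5. C5 bears a propyl chain and a cyclopropyl ring, and these two groups stand on C5 on both sides of the arrow. H7 must leave B7 and reach C5, and both of these atoms stay bonded to O8. So H7-C5 forms, B7-H7 breaks and C5-O8 drops to a single bond. The drawn product has neutral boron and neutral oxygen, and its C5 carries four different groups: the former H7, O8, the propyl chain and the cyclopropyl ring.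

The forecaster pictured the hydrogen passing through a tightly organized cyclic arrangement of boron, oxygen, carbon and hydrogen. The forecaster reasoned that the step would swap a weak, polarized boron-hydrogen bond and a carbonyl pi bond for a strong carbon-hydrogen bond and a genuine boron-oxygen single bond. It concluded that the step should be strongly exothermic. For so downhill and tightly organized a transfer, the transition state should resemble the reactant and come early. The boron-hydrogen bond should then be stretched only slightly beyond its normal length, and the carbon-hydrogen distance should still be well above that of a normal bond.

For the height of the barrier, the forecaster argued that the cyclopropyl ring would donate electron density through its bent bonds into the carbonyl carbon. That donation should stabilize the positive character on this carbon and should make it somewhat less eager to accept hydride, which would nudge the barrier up. The tight cyclic geometry was thought to impose some cost as well. Against both costs, the forecaster reasoned that a weak, hydridic boron-hydrogen bond and negative charge on the oxygen-bound boron would keep the barrier low. It judged that the barrier should lie well under the value for an intermolecular reduction without coordination.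

How high is the climb? Unless something else is named, barriers are counted from the reactant at its lowest located minimum and given in electronic energy, in the gas phase, at ωB97M-V/def2-TZVP//B3LYP-D3(BJ)/def2-SVP. The path runs in one stage. In the calculation, one set of structures, the saddle point and the minima on both sides as optimised at B3LYP-D3(BJ)/def2-SVP, gives a barrier in electronic energy above the reactant at its lowest located minimum in the gas phase of 15.8 kcal/mol at B3LYP-D3(BJ)/def2-SVP, 15.1 kcal/mol at B3LYP-D3(BJ)/def2-TZVP, 13.1 kcal/mol at M06-2X/6-311+G(d,p), 13.3 kcal/mol at PBE0-D3(BJ)/def2-TZVP and 13.8 kcal/mol at ωB97M-V/def2-TZVP. The blind forecast of 9.0 kcal/mol for the barrier in electronic energy above the reactant at its lowest located minimum at ωB97M-V/def2-TZVP//B3LYP-D3(BJ)/def2-SVP in the gas phase turned out 4.8 kcal/mol too low.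

From the saddle point the path runs on to the product, and the whole step carries a -29.7 kcal/mol reaction energy at ωB97M-V/def2-TZVP//B3LYP-D3(BJ)/def2-SVP in the gas phase, in electronic energy, between the reactant and the product, each at its lowest located minimum.

Where does H7 stand at the saddle point? The boron side shows B7-H7 at 1.23 Å at the reactant end of the path and B7-H7 at 1.25 Å at the transition state. The forecast of 1.35 Å for B7-H7 turned out 0.10 Å too long, which counts as a hit. The carbon side shows H7-C5 at 1.11 Å at the product end of the path and H7-C5 at 1.99 Å at the transition state. The forecast of 1.50 Å for H7-C5 turned out 0.49 Å too short.

What do the bonds themselves show at that point? By bond order is meant the Wiberg bond order in the IAO basis, by charge the IAO charge, at B3LYP-D3(BJ)/def2-SVP. The two bonds to H7 show an H7-C5 bond order of 0.09 at the transition state and a B7-H7 bond order of 0.84. Around O8 the optimised structure has a C5-O8 bond order of 1.35 and a B7-O8 bond order of 0.61. H7-C5 stands at 8% of its change in bond order, and B7-H7 stands at 13% of its change in bond order. On average the two forming and breaking bonds stand at 11% of their change in bond order. As to the look of the transition state, the blind forecast that the transition state would be early holds: the saddle point is early.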